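One bond has to be made and one broken in the step drawn as `[H]/N=[C-:9]/[NH+:2]=[C:3](/C)[CH:7](C)[CH3:5]>>[H]/N=[C:9](/[NH:2]/[C:3](C)=[CH:7]\C)[CH3:5]`: C5-C9 forms and C5-C7 breaks. In this step a carbon-carbon bond forms, a carbon-carbon bond breaks, a carbon-carbon single bond becomes a double bond and a carbon-nitrogen double bond becomes a single bond; the steps of its class, steps that start from one molecule, taken from a public data set and computed anew, all share this pattern of bonds between the same elements. The class takes in which changing bonds share an atom and leaves out all else in a structure; in size the members go up to 9 non-hydrogen atoms. The starting molecule is an open chain of carbon and nitrogen atoms with two formal charges side by side. C9 carries the negative charge and has two neighbours, both nitrogens: a terminal imine nitrogen with one hydrogen, joined by a double bond, and N2, joined by a single bond. N2 carries the positive charge and one hydrogen, and a double bond ties it to C3. C3 bears a methyl group and C7. C7 is a branching carbon with one hydrogen and two methyl groups, and one of those methyl groups is C5. C3 and N2 stand between C7 and C9 in the chain. C5 leaves C7 and ends on C9 in the same step, taking its three hydrogens with it. The product is a neutral amidine carrying no formal charge. C9 now holds C5 as a methyl group beside the imine nitrogen and N2, and N2 is an uncharged nitrogen with one hydrogen. The new double bond runs between C3 and C7, and C7 now bears one hydrogen and one methyl group.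
On geometries from B3LYP-D3(BJ)/def2-SVP throughout: electronic energies in the gas phase, with barriers from the minimum at the reactant end of the path. The barrier of this step: 38.2 kcal/mol at B3LYP-D3(BJ)/def2-SVP; 41.3 kcal/mol at ωB97M-V/def2-TZVP; the move, +3.1 kcal/mol. Of its class 38 steps are computed alike: for them that move has a median of +0.7 kcal/mol, and eight of ten lie between -3.6 kcal/mol and +3.0 kcal/mol: this step lies over the upper end of that span. A median move of +0.7 kcal/mol is less than the scatter around it: the allowance counts for more than the median; the barrier at ωB97M-V/def2-TZVP of a next step computed alike is estimated by its barrier at B3LYP-D3(BJ)/def2-SVP with the class's median added, give or take 4.3 kcal/mol: of the steps counted, eight of ten or more bear that out. If nothing is added, this step's barrier at B3LYP-D3(BJ)/def2-SVP is 3.1 kcal/mol off the one at ωB97M-V/def2-TZVP; the sum with the median, 38.9 kcal/mol, is 2.4 kcal/mol off, within the allowance; that allowance is the span's longer side from the median: a step can lie beyond the end nearer the median and within the allowance. This step is one of the 38 steps counted.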